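Bonds to make and break in `C[N+:5](C)([C@H:4](C1CC1)[CH:8]=[CH2:7])[O-:9]>>C[N:5](C)[O:9][CH2:7]/[CH:8]=[CH:4]/C1CC1`: C7-O9 and C4-N5. The step drawn here, read from left to right, is a [2,3]-Meisenheimer rearrangement of an allylic amine oxide. The reactant is an amine oxide: N5 bears the formal plus charge and has two methyl groups, O9 and C4 as its partners, and O9 bears the formal minus charge. C4 is a stereocentre; it carries a hydrogen, a cyclopropyl group and C8. C8 is joined by a double bond to C7, a methylene end. C7-O9 forms between the oxygen and that methylene end. C4-N5 breaks, which leaves N5 neutral, bonded to its two methyl groups and O9. C8-C4 rises to a double bond, and C7-C8 drops to a single bond. The stereocentre at C4 is gone in the product, where C4 has the cyclopropyl group, one hydrogen and C8 as its partners. In the product O9 links N5 to C7, and the formal charges are gone. The C8-C4 double bond is drawn trans, with the cyclopropyl group on C4 opposite C7 on C8. Every barrier is taken from the reactant at its lowest located minimum; nothing was optimised in a solvent model: the gas-phase geometries are kept, and the energy in such a model is computed on them as they are; one level serves throughout, B3LYP-D3(BJ)/def2-SVP, and the energies are electronic. From the gas phase to a conductor-like polarizable continuum model of toluene this step's barrier goes from 9.9 kcal/mol to 11.8 kcal/mol, a shift of +1.9 kcal/mol with the change of medium. In the class as counted, 91 steps, a median shift of +2.4 kcal/mol is found, and a span of +1.1 kcal/mol to +3.1 kcal/mol for eight of ten; this step belongs to those counted and lies within that span. With a further step of the class in view, to get the barrier in the conductor-like model of toluene, add 2.4 kcal/mol to the one in the gas phase; the margin that goes with the estimate is 1.3 kcal/mol, the span's greatest distance from the median; no error of a continuum model is in that margin, only the spread of the shift; with 1.3 kcal/mol of margin on 2.4 kcal/mol, eight cases of ten share the sign of the shift, while its size runs from +1.1 kcal/mol to +3.1 kcal/mol: which way is settled, how far is not. With this step's own numbers the rule reads 9.9 kcal/mol plus 2.4 kcal/mol, or 12.3 kcal/mol, beside 11.8 kcal/mol computed in the conductor-like model of toluene; the two lie 0.5 kcal/mol apart, inside the margin; without the 2.4 kcal/mol of the rule the gap is 1.9 kcal/mol. On the same geometries the more reliable ωB97M-V/def2-TZVP gives this step a gas-phase barrier of 20.9 kcal/mol.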